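`C[C:4](=[O:7])[O:3][CH2:2][C@@H:1](C)c1ccc(F)cc1`

The ester oxygen O3 sits on the methylene carbon C2, and the next carbon along, C1, carries a methyl group, a para-fluorophenyl ring and one hydrogen, H1. The acetyl carbon C4 holds the carbonyl oxygen O7. The step as drawn is `C[C:4](=[O:7])[O:3][CH2:2][C@@H:1](C)c1ccc(F)cc1>>C[C:4]([OH:7])=[O:3].C[C:1](c1ccc(F)cc1)=[CH2:2]`.

As drawn, from left to right, this step is an ester pyrolysis (syn elimination of an acid from a carboxylic or carbonic ester).

Reading the two sides against each other, H1-O7 forms, while H1-C1 and C2-O3 break. C1-C2 rises to a double bond, O3-C4 rises to a double bond and C4-O7 drops to a single bond. The reacting atoms form a ring of six atoms at the transition state.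

The forecaster pictured positive charge building on C1 at the transition state. It expected the methyl group and the ring to ease that charge. It reasoned that the barrier should be lower than for an ester lacking these groups. The forecaster judged that swapping a carbon-oxygen and a carbon-hydrogen bond for an oxygen-hydrogen bond and a carbon-carbon pi bond would cost some energy. It expected conjugation of the new double bond with the ring to pull that cost down.

The setting, unless another is named: electronic energy, ωB97M-V/def2-TZVP//B3LYP-D3(BJ)/def2-SVP, the gas phase, with a barrier measured from the reactant at its lowest located minimum. The calculation gives the step a 51.5 kcal/mol barrier in electronic energy above the reactant at its lowest located minimum at ωB97M-V/def2-TZVP//B3LYP-D3(BJ)/def2-SVP in the gas phase. The blind forecast of 40.0 kcal/mol for the barrier in electronic energy above the reactant at its lowest located minimum at ωB97M-V/def2-TZVP//B3LYP-D3(BJ)/def2-SVP in the gas phase turned out 11.5 kcal/mol too low.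

A chemist planning around this step still has to ask which barrier is meant. Zero-point energy is the vibrational energy a molecule keeps even at absolute zero. Counting that term, the step has a 47.1 kcal/mol barrier in electronic energy with zero-point energy above the reactant at its lowest located minimum at ωB97M-V/def2-TZVP//B3LYP-D3(BJ)/def2-SVP in the gas phase. Enthalpy comes next, with a 47.0 kcal/mol barrier in enthalpy above the reactant at its lowest located minimum at ωB97M-V/def2-TZVP//B3LYP-D3(BJ)/def2-SVP in the gas phase. Free energy then brings a 47.9 kcal/mol barrier in free energy (harmonic, 1 atm) above the reactant at its lowest located minimum at ωB97M-V/def2-TZVP//B3LYP-D3(BJ)/def2-SVP in the gas phase. A different treatment of the low modes gives a 47.4 kcal/mol barrier in free energy (low modes after Grimme, 1 atm) above the reactant at its lowest located minimum at ωB97M-V/def2-TZVP//B3LYP-D3(BJ)/def2-SVP in the gas phase. The standard state is the last switch, and it gives a 47.9 kcal/mol barrier in free energy (harmonic, 1 M) above the reactant at its lowest located minimum at ωB97M-V/def2-TZVP//B3LYP-D3(BJ)/def2-SVP in the gas phase and a 47.4 kcal/mol barrier in free energy (low modes after Grimme, 1 M) above the reactant at its lowest located minimum at ωB97M-V/def2-TZVP//B3LYP-D3(BJ)/def2-SVP in the gas phase.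

That leaves where the step leads. The path ends with a reaction energy that comes to 8.4 kcal/mol in electronic energy between the minima at the two ends of the path at ωB97M-V/def2-TZVP//B3LYP-D3(BJ)/def2-SVP in the gas phase. The two minima show a reaction energy that comes to 7.4 kcal/mol in electronic energy between the minima at the two ends of the path at B3LYP-D3(BJ)/def2-SVP in the gas phase. The free molecules show a reaction energy that comes to 14.9 kcal/mol in electronic energy between the separate, relaxed molecules of the two sides at ωB97M-V/def2-TZVP//B3LYP-D3(BJ)/def2-SVP in the gas phase. The blind forecast of 6.0 kcal/mol for the reaction energy in electronic energy between the separate, relaxed molecules of the two sides at ωB97M-V/def2-TZVP//B3LYP-D3(BJ)/def2-SVP in the gas phase turned out 8.9 kcal/mol too low.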